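Notes on this one, groups first, straight off the drawing: `C/[N:8]=[CH:3]/[C:1](C1CC1)=[N+:6]=[N-:2]>>C[n:8]1[cH:3][c:1](C2CC2)[n:6][n:2]1` has a methyl group on N8, a cyclopropyl group on C1 and one hydrogen on C3. As drawn, from left to right, this step is a ring closure of an alpha-diazoimine to a 1,2,3-triazole. Left side: one open-chain molecule, `C/[N:8]=[CH:3]/[C:1](=[N+:6]=[N-:2])C1CC1`, with a double bond between N8 and C3, and C1 as the carbon end of the diazo unit, whose terminal nitrogen is N2. Formal charges as drawn: plus on N6, minus on N2. Right side: again one molecule, `C[n:8]1[cH:3][c:1](C2CC2)[n:6][n:2]1`, with a five-membered ring and formal charges on none of its atoms. N8 and N2 have no bond between them on the left; N8-N2 forms and closes the ring, and it is the one new connection between atoms. Nothing comes apart: every pair of atoms bonded on the left stays bonded on the right. With the ring written in alternating single and double bonds, N8-C3 drops to a single bond. In that same drawing, C3-C1 rises to a double bond and C1-N6 drops to a single bond. Going round from the new bond, the ring reads N8, C3, C1, N6, N2. The two reaction energies told here are taken between the reactant and the product, each at its lowest located minimum, as the product side's energy less the reactant side's; energies, geometries and harmonic frequencies alike come from B3LYP-D3(BJ)/def2-SVP, gas phase; in this class one molecule becomes another; each species counts as an ideal gas at 1 atm, 298.15 K. This step has an electronic reaction energy of -24.8 kcal/mol; in free energy it stands at -21.6 kcal/mol: a correction of +3.2 kcal/mol. The number of molecules stays the same, so translation and nearly all rotation carry over: the entropy term alone comes to +1.7 kcal/mol; the rest of the correction, +1.5 kcal/mol, is zero-point energy and thermal enthalpy. Across all classes, over 14,077 computed steps in which one molecule becomes another (none larger than 26 non-hydrogen atoms), the median correction is 0.0 kcal/mol, four in five from -1.7 kcal/mol to +2.8 kcal/mol; for a step whose class is not counted, that gives: the electronic reaction energy as it stands, margin 2.8 kcal/mol. For the 92 steps counted in this class alone the correction has a median of +3.1 kcal/mol and spans +2.3 kcal/mol to +3.7 kcal/mol in four cases of five; this step's own correction lies inside that range. Knowing the class sharpens the estimate: add 3.1 kcal/mol to the electronic reaction energy of a further step to reach the one in free energy, margin 0.8 kcal/mol (how far that range reaches from its median); the margins told here describe the correction's spread, not the reaction energy's accuracy. This step by the coarser rule: -24.8 kcal/mol unchanged, against -21.6 kcal/mol from the calculation, a gap of 3.2 kcal/mol, outside that rule's margin of 2.8 kcal/mol. Worked with the class's median, -24.8 kcal/mol plus 3.1 kcal/mol comes to -21.7 kcal/mol, 0.1 kcal/mol from the computed -21.6 kcal/mol, inside the class's margin of 0.8 kcal/mol; the nearer estimate is the class's.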